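What could the forecaster see, and what was hidden from it? It saw two drawn molecules, the bonds that change and the level of theory; it saw no number. The starting point is `C=C[N:7]=[N+:4]=[N-:5].C[C:6](C)=[CH:1]C=O>>C=C[N:7]1[N:4]=[N:5][C@H:1](C=O)[C:6]1(C)C`, and partner A is `C=C[N:7]=[N+:4]=[N-:5]`, which bears N4, N5 and N7, and partner B is `C[C:6](C)=[CH:1]C=O`, which bears C1 and C6. Read off the drawings, N7 bears the vinyl group and N5 is the far end of the chain of three nitrogen atoms. C6 bears two methyl groups, and C1 bears the aldehyde group and one hydrogen. N7-C6 forms and N5-C1 forms, so a ring of five atoms closes in the product `C=CN1N=N[C@H](C=O)C1(C)C`.

How did the forecaster get from there to its guesses? The forecaster reasoned that the two methyl groups on C6 would make that carbon hard to reach for a nitrogen that itself carries a vinyl group. It expected the bond to C6 to stay the longer of the two new bonds at the saddle point. The forecaster thought, probably mistakenly, that the end nitrogen would rather attack the methyl-bearing carbon of the enal than the aldehyde-bearing one; an azide usually bonds to an enal's β carbon through its substituted nitrogen, the nucleophilic end. It argued that both the crowding and the end nitrogen's supposed preference should push the barrier up, and that the vinyl group would soften the azide too weakly to make up for them. The forecaster pictured both new bonds as still long and the double bonds as already disturbed, so it guessed a transition state midway along the path.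

What has to be known first is the geometry of the saddle point. The optimised structure has a ring of five reacting atoms, with N7-C6 measuring 2.08 Å at the transition state. The forecast of 2.35 Å for N7-C6 is 0.27 Å longer than the calculated value. And the other new bond? In the same structure one finds N5-C1 measuring 2.20 Å. On this distance, the forecast of 2.05 Å for N5-C1 is 0.15 Å shorter than the calculated value and counts as a hit. The guess that N7-C6 would be the longer new bond does not hold: it is the shorter.

A length alone does not say how much of a bond is there, and that calls for a definition: by bond order is meant the Wiberg bond order in the IAO basis, by charge the IAO charge, at B3LYP-D3(BJ)/def2-SVP. On that scale the calculation finds a bond order of 0.35 for N7-C6 at the transition state and a bond order of 0.33 for N5-C1. Set against the whole change that each bond undergoes, N7-C6 has made 38% of its change in bond order, and N5-C1 has made 34% of its change in bond order. Where along the path does that place the saddle point? The blind forecast that the transition state would be central does not hold: the transition state is early.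

How high is the climb, and counted from where? The convention comes first: energies are given in electronic energy at ωB97M-V/def2-TZVP//B3LYP-D3(BJ)/def2-SVP in the gas phase, unless something else is named, and a barrier is counted from the complex of the two partners. Does the answer depend on the functional? With the geometries kept fixed, the barrier in electronic energy above the complex of the two partners in the gas phase, always with the saddle point and the minima on both sides as optimised at B3LYP-D3(BJ)/def2-SVP, comes to 19.1 kcal/mol at B3LYP-D3(BJ)/def2-SVP, 22.0 kcal/mol at M06-2X/6-31G(d), 25.2 kcal/mol at M06-2X/def2-TZVP, 18.4 kcal/mol at PBE0-D3(BJ)/def2-SVP and 23.2 kcal/mol at ωB97M-V/def2-TZVP. What lies on the far side of the saddle point is a reaction energy in electronic energy between the minima at the two ends of the path at ωB97M-V/def2-TZVP//B3LYP-D3(BJ)/def2-SVP in the gas phase that comes to -22.5 kcal/mol. The climb itself comes out as a 23.2 kcal/mol barrier in electronic energy above the complex of the two partners at ωB97M-V/def2-TZVP//B3LYP-D3(BJ)/def2-SVP in the gas phase. The blind forecast of 25.0 kcal/mol for the barrier in electronic energy above the complex of the two partners at ωB97M-V/def2-TZVP//B3LYP-D3(BJ)/def2-SVP in the gas phase lies 1.8 kcal/mol over the calculated value and counts as a hit.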